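Student: What happens along this step, `C[C:3](=[CH2:4])[C:6](c1ccccc1Cl)=[N+:2]=[N-:5]>>C[C:3]1=[C:6](c2ccccc2Cl)[N:2]=[N:5][CH2:4]1`, and how high is its barrier?

Tutor: Let us begin with the bonds that have to be made and broken. One bond forms, C4-N5, and none breaks. C4-C3 and C6-N2 drop to single bonds, and C3-C6 rises to a double bond. Read the labels off the left side with care. N5 is the terminal nitrogen of the diazo group, and N2 is the nitrogen bonded to C6. C6 carries the chlorophenyl ring, C3 carries the methyl group, and C4 is the methylene end of the carbon-carbon double bond. C3 and C6 are neighbours, so the chain runs C4, C3, C6, N2, N5. The new bond joins the two ends of that chain. The drawn product has a ring of five atoms, three carbons and two nitrogens. The methyl group and the chlorophenyl ring stay on C3 and C6 on the right side.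

The step drawn here, read from left to right, is a 1,5-electrocyclisation of a vinyldiazo compound to a 3H-pyrazole.

Some questions are open, and we take them in turn along the path from the reactant end to the product end. Two conventions hold for all that comes: energies are given in electronic energy at B3LYP-D3(BJ)/def2-SVP in the gas phase and a barrier is counted from the minimum at the reactant end of the path, unless something else is named. Also, the charges are IAO charges and the bond orders are of Wiberg's kind, in the IAO basis. Along the path the bonds change in one stage.

Where does the transition state lie? The transition state lies at 42% of the stretch of the path in which the bonds change. How high is the barrier at that point? The calculation finds a barrier that comes to 23.1 kcal/mol above the minimum at the reactant end of the path, in electronic energy at B3LYP-D3(BJ)/def2-SVP in the gas phase. Beside it stands a barrier that comes to 24.3 kcal/mol above the minimum at the reactant end of the path, in electronic energy at ωB97M-V/def2-TZVP//B3LYP-D3(BJ)/def2-SVP in the gas phase. How far has the bond change come at the transition state? Judged by how far the bond change has come at the transition state, 39% (under 40% early, over 60% late), the transition state is early; the per cent of the stretch says where it lies on the way, which is another measure.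

Now turn to N5 and its partner C4. 49% into the stretch of the path in which the bonds change, the electronic energy at B3LYP-D3(BJ)/def2-SVP in the gas phase stands at 22.5 kcal/mol above the minimum at the reactant end of the path; C4-N5 is 2.12 Å long (bond order 0.53). Where does C4-N5 reach half of its change? C4-N5 reaches half of its change at 50% of the stretch of the path in which the bonds change. Stay with C4 and N5. 97% into the stretch of the path in which the bonds change, the electronic energy at B3LYP-D3(BJ)/def2-SVP in the gas phase stands at 2.7 kcal/mol below the minimum at the reactant end of the path; C4-N5 is 1.60 Å long (bond order 0.95). The point at 97% of that stretch is not the path's end: its energy stands 6.7 kcal/mol above the minimum at the product end of the path. For the step, the calculation gives a reaction energy that comes to -9.4 kcal/mol between the minima at the two ends of the path, in electronic energy at B3LYP-D3(BJ)/def2-SVP in the gas phase.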